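`c1ccc([N+:1](=[CH2:7])[O-:6])cc1.CC[C:9]#[CH:8]>>CC[C:9]1=[CH:8][O:6][N:1](c2ccccc2)[CH2:7]1`

`C1CC1[N+:1](=[CH2:7])[O-:6].CC[C:9]#[CH:8]>>CC[C:9]1=[CH:8][O:6][N:1](C2CC2)[CH2:7]1`

The two reactions shown share their class: either one, taken from left to right as drawn, is a 1,3-dipolar cycloaddition of a nitrone to an alkyne.

The single change between the two structures is the group on N1: a phenyl ring in the phenyl member, a cyclopropyl ring in the cyclopropyl member. Two molecules stand on the left-hand side of each reaction. One is the nitrone, in which N1 bears a formal positive charge, a double bond to the methylene carbon C7 and a single bond to O6, which bears a formal negative charge. The other is the alkyne, whose triple bond joins the terminal carbon C8 to C9, the carbon that carries the ethyl group. The right-hand side of each reaction is one neutral molecule with a five-membered ring, running N1, O6, C8, C9, C7 and back to N1. Two bonds are new there: C7-C9 and O6-C8. The formal charges on N1 and O6 are gone. C7-N1 drops to a single bond, and C9-C8 drops from a triple to a double bond. In both members the changed group is bonded through one ring carbon directly to N1, an atom whose bonds change: on the left-hand side N1 is the positively charged nitrogen, on the right-hand side the ring nitrogen between O6 and C7.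

What is compared throughout is the electronic reaction energy in the gas phase; structures are not part of the comparison: reactants and products are those optimised at B3LYP-D3(BJ)/def2-SVP for both levels; for both members the reaction energy is taken between the separate, relaxed molecules of the two sides, right-hand side less left-hand side; reaction energies are ranked with their signs, the more negative being the lower, and not ranked at 1.0 kcal/mol or less apart.

The reaction energies at B3LYP/def2-SVP are -48.0 kcal/mol (the phenyl member) and -42.7 kcal/mol (the cyclopropyl member); the difference comes to 5.3 kcal/mol, and the lower value belongs to the phenyl member.

At B3LYP-D3(BJ)/def2-SVP the phenyl member shows a reaction energy of -53.5 kcal/mol, the cyclopropyl member one of -48.3 kcal/mol: a difference of 5.2 kcal/mol, and the phenyl member lies lower.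

The cyclopropyl member's reaction energy less the phenyl member's equals the energy of an exchange on paper, in which the cyclopropyl member's reaction runs forwards and the phenyl member's backwards.

The step from B3LYP/def2-SVP to B3LYP-D3(BJ)/def2-SVP changes the reaction energy of the phenyl member by -5.5 kcal/mol and that of the cyclopropyl member by -5.6 kcal/mol: the difference goes from +5.3 kcal/mol to +5.2 kcal/mol, a change of 0.1 kcal/mol.

For this class the count runs over 482 pairs, which draw on 461 reactions: this change of level shifts a reaction energy by 6.6 kcal/mol and the difference within a pair by 0.6 kcal/mol, median sizes; in eight pairs out of ten the difference changes by at most 1.2 kcal/mol; for the 345 pairs that can be ranked at B3LYP/def2-SVP, the ranking at B3LYP-D3(BJ)/def2-SVP is the same in 291, reversed in 1 and too close to call in 53; this pair is one of the pairs counted for the class.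

For one more pair from the class, take the difference at B3LYP-D3(BJ)/def2-SVP to be its value at B3LYP/def2-SVP: within 1.2 kcal/mol of that value eight times out of ten; the lower member stays the lower in 291 of 345 pairs that can be ranked; single reaction energies are shifted at least twice as much, 6.6 kcal/mol against 0.6 kcal/mol in the median; whether either level is right in itself, these counts do not say.

In this pair the difference changes by 0.1 kcal/mol, within the rule's 1.2 kcal/mol; the phenyl member stays the lower member, at B3LYP/def2-SVP and at B3LYP-D3(BJ)/def2-SVP.

How often such an estimate holds was counted on some computed cases of the class; for further cases it may hold less often.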